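Student: The same chlorodiene and the same lactone can join in four ways; which bonds does each way make, and how high does each barrier come out?

Start with the drawn structures. The diene is `Cl/[CH:8]=[CH:9]\[CH:1]=[CH2:3]`: a chain of four carbons, C8, C9, C1 and C3, with chlorine on the terminus C8 and a plain methylene end at C3. The other molecule is `O=C1OC[CH:5]=[CH:7]1`, a five-membered lactone whose ring double bond is C5-C7. C7 is joined to the carbonyl carbon, and C5 is joined to the ring methylene group next to the ring oxygen.

Two pairings of the ends are possible. On the ortho paths C3-C5 forms and C8-C7 forms. On the meta paths C3-C7 forms and C8-C5 forms. Each pairing comes in an endo and an exo version, which gives four paths, and in each the reacting atoms make a ring of six atoms at the transition state. The endo ortho path, written out, is `Cl/[CH:8]=[CH:9]\[CH:1]=[CH2:3].O=C1OC[CH:5]=[CH:7]1>>O=C1OC[C@@H:5]2[CH2:3][CH:1]=[CH:9][C@@H:8](Cl)[C@H:7]12`.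

From the structures alone, the forecaster reasoned that the carbonyl group drains density mainly from C5. It reasoned that the chlorine pushes density toward C3. The ortho pairing should then be the matched one, so the forecaster expected that ortho would come below meta within each pair. The forecaster argued, mistakenly, that the chlorine, cis on the diene, would be pressed against the lactone ring in an endo approach, when a cis chlorine in fact faces that ring in the exo approach. It judged this supposed second effect to weigh at least as much as the first, so the two exo paths should come before the two endo paths.

For the energies, the level is ωB97M-V/def2-TZVP//B3LYP-D3(BJ)/def2-SVP in the gas phase and the energies are given in electronic energy, unless something else is named; a barrier is counted from the separated molecules. On the order of the four barriers, the blind forecast that the barriers would rise in the order the exo ortho path, the exo meta path, the endo ortho path and the endo meta path does not hold: in rising order of the barrier in electronic energy above the separated molecules at ωB97M-V/def2-TZVP//B3LYP-D3(BJ)/def2-SVP in the gas phase: the endo meta path, 24.9 kcal/mol, and the endo ortho path, 25.1 kcal/mol, about the same; the exo ortho path, 27.4 kcal/mol, and the exo meta path, 27.5 kcal/mol, about the same.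

Between the two endo paths, the barrier in electronic energy above the separated molecules at ωB97M-V/def2-TZVP//B3LYP-D3(BJ)/def2-SVP in the gas phase of the endo meta path and that of the endo ortho path lie 0.2 kcal/mol apart, which counts as about the same. In the calculation, the endo meta path and the endo ortho path lie too close to name a winner. Across the meta pair, the barrier in electronic energy above the separated molecules at ωB97M-V/def2-TZVP//B3LYP-D3(BJ)/def2-SVP in the gas phase of the endo meta path lies 2.6 kcal/mol below that of the exo meta path.

Now the transition states themselves. A word on terms: by bond order is meant the Wiberg bond order in the IAO basis, by charge the IAO charge, at B3LYP-D3(BJ)/def2-SVP. As for their position, the transition state is early in all four paths. On the endo ortho path, C3-C5 has made 41% of its change in bond order at the transition state of the endo ortho path, and C8-C7 has made 30% of its change in bond order. On the endo meta path, C3-C7 has made 31% of its change in bond order at the transition state of the endo meta path, and C8-C5 has made 39% of its change in bond order. On the exo meta path, C8-C5 and C3-C7 are about equally far along at the transition state of the exo meta path. The methylene end of the diene can be set side by side over the four paths, in rising order of the charge on C3 at the transition state: the endo ortho path, -0.26 e, and the exo ortho path, -0.26 e, about the same; the endo meta path, -0.23 e, and the exo meta path, -0.23 e, about the same.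

Does the reaction energy go along with the barrier here?

Among the four paths, in every pair that differs in both, the lower barrier in electronic energy above the separated molecules at ωB97M-V/def2-TZVP//B3LYP-D3(BJ)/def2-SVP in the gas phase goes with the lower reaction energy between the separate, relaxed molecules of the two sides.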